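`N#C/[CH:9]=[CH:3]/[CH:6]=[CH2:2].CC(C)[CH:4]=[O:7]`

Student: If a paper quotes one barrier for this cycloaddition, how high is that barrier at the other levels of theory?

Tutor: Start with the ring of atoms in which the bonds change. At the saddle point the reacting atoms C9, C3, C6, C2, O7 and C4 form a ring of six, and its shape is exo. Four of these atoms come from the diene `N#C/[CH:9]=[CH:3]/[CH:6]=[CH2:2]`, whose cyano group stands on C9. The other two are the carbonyl carbon C4 and the oxygen O7 of the aldehyde `CC(C)[CH:4]=[O:7]`, where C4 also bears the isopropyl group.

Now read the changes off the drawn structures. C9-C4 forms and C2-O7 forms. C9-C3 drops to a single bond, C6-C2 drops to a single bond, and C4-O7 drops to a single bond. C3-C6 rises to a double bond. The product is `CC(C)[C@@H:4]1[C@@H:9](C#N)[CH:3]=[CH:6][CH2:2][O:7]1`, a ring with one oxygen atom in it, with the cyano group and the isopropyl group on neighbouring ring carbons.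

The saddle point and the minima on both sides were optimised at B3LYP-D3(BJ)/def2-SVP; each of the other levels is a single point on those structures. Two questions are open. How high is the barrier at each level? And which way, and by how much, does each level differ from the geometry's own?

A word on bookkeeping comes before any energy: energies are given in electronic energy at B3LYP-D3(BJ)/def2-SVP in the gas phase, unless something else is named, and a barrier is counted from the separated molecules.

For the barriers, keeping the structures of the saddle point and of the minima on both sides as B3LYP-D3(BJ)/def2-SVP gave them, the barrier in electronic energy above the separated molecules in the gas phase is 21.3 kcal/mol at B3LYP-D3(BJ)/def2-SVP, 30.3 kcal/mol at B3LYP/def2-SVP, 20.6 kcal/mol at B3LYP-D3(BJ)/6-31G(d), 24.9 kcal/mol at M06-2X/6-311+G(d,p), 21.9 kcal/mol at PBE0-D3(BJ)/def2-TZVP and 28.2 kcal/mol at ωB97X-D/def2-TZVP.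

The reaction energies deserve a paragraph of their own. The geometry's own level yields a -21.6 kcal/mol reaction energy in electronic energy between the separate, relaxed molecules of the two sides at B3LYP-D3(BJ)/def2-SVP in the gas phase. With the dispersion term left out, the calculation finds a -13.6 kcal/mol reaction energy in electronic energy between the separate, relaxed molecules of the two sides at B3LYP/def2-SVP//B3LYP-D3(BJ)/def2-SVP in the gas phase. With the other basis set comes a -21.2 kcal/mol reaction energy in electronic energy between the separate, relaxed molecules of the two sides at B3LYP-D3(BJ)/6-31G(d)//B3LYP-D3(BJ)/def2-SVP in the gas phase. Next stands a -25.2 kcal/mol reaction energy in electronic energy between the separate, relaxed molecules of the two sides at M06-2X/6-311+G(d,p)//B3LYP-D3(BJ)/def2-SVP in the gas phase. After that we have a -25.3 kcal/mol reaction energy in electronic energy between the separate, relaxed molecules of the two sides at PBE0-D3(BJ)/def2-TZVP//B3LYP-D3(BJ)/def2-SVP in the gas phase. The list closes with a -22.2 kcal/mol reaction energy in electronic energy between the separate, relaxed molecules of the two sides at ωB97X-D/def2-TZVP//B3LYP-D3(BJ)/def2-SVP in the gas phase.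

Now the shifts against the geometry's own level, in the same order. As for the dispersion term, at B3LYP-D3(BJ)/def2-SVP, in electronic energy, the D3(BJ) dispersion term lowers the barrier, counted from the separated molecules, by 9.1 kcal/mol. Going from B3LYP-D3(BJ)/def2-SVP to B3LYP-D3(BJ)/6-31G(d)//B3LYP-D3(BJ)/def2-SVP, in electronic energy in the gas phase, moves the barrier, counted from the separated molecules, by 0.7 kcal/mol, which counts as about the same. Going from B3LYP-D3(BJ)/def2-SVP to M06-2X/6-311+G(d,p)//B3LYP-D3(BJ)/def2-SVP, in electronic energy in the gas phase, raises the barrier, counted from the separated molecules, by 3.7 kcal/mol. Going from B3LYP-D3(BJ)/def2-SVP to PBE0-D3(BJ)/def2-TZVP//B3LYP-D3(BJ)/def2-SVP, in electronic energy in the gas phase, moves the barrier, counted from the separated molecules, by 0.6 kcal/mol, which counts as about the same. Going from B3LYP-D3(BJ)/def2-SVP to ωB97X-D/def2-TZVP//B3LYP-D3(BJ)/def2-SVP, in electronic energy in the gas phase, raises the barrier, counted from the separated molecules, by 6.9 kcal/mol.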